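Notes to self on `[O:3]=[CH2:9].C/N=[CH:1]/C>>C/N=[C:1](/C)[O:3][CH3:9]`. Start with what sits where. The partners are formaldehyde, `[CH2:9]=[O:3]`, and the imine `C/[CH:1]=N/C`. C1 is the imine carbon: it carries a methyl group, the hydrogen H1, and the double bond to a nitrogen that bears its own methyl group. C9 is the formaldehyde carbon, with two hydrogens and the double bond to O3. In the product `C/N=[C:1](/C)[O:3][CH3:9]`, H1 has moved over to C9, which thereby becomes the carbon of a methoxy group, and O3 is attached to C1. The nitrogen and both methyl groups of the imine are drawn unchanged.

Bookkeeping: C9-H1 forms, C1-O3 forms, C1-H1 breaks, and C9-O3 drops to a single bond. The reacting atoms C1, H1, C9 and O3 form a ring of four atoms at the transition state. There is no catalyst and no third molecule to pass the hydrogen along.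

Now the view from the structures alone, before any number. The forecaster reasoned that an uncatalysed transfer across so tight a ring between two neutral partners should be costly. It thought the nitrogen lone pair next to C1 would help H1 to leave as a hydride, and it thought the nitrogen and the methyl group would steady the carbon left behind. The forecaster judged formaldehyde to be an unusually good taker of hydride. From this it expected the hydrogen shift to open the reaction, with C1-H1 changing ahead of C9-H1. O3 was expected to swing onto C1 only afterwards, so that the path would run in two stages past one saddle. The forecaster pictured the hydrogen midway between the two carbons at the saddle, and it therefore guessed a central transition state. Its estimate of the barrier weighed the cost of the ring against the expected help from the lone pair and the acceptor.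

Conventions before going along the path: charges are IAO charges and bond orders are Wiberg bond orders in the IAO basis. Also, what follows is electronic energy at B3LYP-D3(BJ)/def2-SVP in the gas phase wherever nothing else is named, with each barrier counted from the complex of the two partners.

The place to look at is the top, where H1 sits between C1 and C9 and O3 still has to find C1: at 38% of the stretch of the path in which the bonds change the electronic energy at B3LYP-D3(BJ)/def2-SVP in the gas phase is 63.4 kcal/mol above the complex of the two partners, with C9-H1 at 1.28 Å (bond order 0.59), C1-O3 at 2.15 Å (0.23), C1-H1 at 1.59 Å (0.25). At the top, then, H1 lies nearer to C9 than the forecaster's midway picture had it. As for where that top lies, the blind forecast that the transition state would be central holds: judged by how far the bond changes have come, the transition state is central.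

For the height, the path's own level has a barrier in electronic energy above the complex of the two partners at B3LYP-D3(BJ)/def2-SVP in the gas phase that comes to 63.4 kcal/mol. A single-point check on the same geometry yields a barrier in electronic energy above the complex of the two partners at ωB97M-V/def2-TZVP//B3LYP-D3(BJ)/def2-SVP in the gas phase that comes to 66.1 kcal/mol. Against the estimate: the blind forecast of 38.0 kcal/mol for the barrier in electronic energy above the complex of the two partners at B3LYP-D3(BJ)/def2-SVP in the gas phase came out 25.4 kcal/mol too low.

Past the saddle, the thing to watch is the carbon-oxygen contact, with a glance at what remains between H1 and its old carbon: at 77% of the stretch of the path in which the bonds change the electronic energy at B3LYP-D3(BJ)/def2-SVP in the gas phase is 27.0 kcal/mol above the complex of the two partners, with C9-H1 at 1.13 Å (bond order 0.93), C1-O3 at 1.81 Å (0.64), C1-H1 at 2.14 Å (0.01).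

Sequence of the bond changes: along the path C1-H1 changes before C1-O3, and along the path C1-O3 lags behind C9-H1. On the two bonds to hydrogen, the blind forecast that C1-H1 would change before C9-H1 along the path has the numbers leaning in its favour: they put C1-H1 ahead, though not by enough on every measure for a firm call. The forecast that the path would run in two stages does not hold: the path has a single stage.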